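Let us start with what the drawing shows. In `C[N:7](N)[C:5](=[O:1])[CH:6](C)[C:2](=O)O` the carbon C6 carries a methyl group and sits between two carbonyl carbons: C2 of the carboxylic acid group and C5 of the amide. The amide nitrogen N7 bears a methyl group and an amino group, and O1 is the carbonyl oxygen on C5.

On the product side we have `C[CH:6]=[C:5]=[O:1]` and `C[N:7](N)[C:2](=O)O`. Reading across, N7-C5 breaks and C6-C2 breaks, while N7-C2 forms, so the nitrogen and the acid carbon trade partners. C6-C5 rises to a double bond. At the saddle point four of the labelled atoms form a ring, and one changing bond lies outside it.

Two bonds break and one bond forms in the same step. How high is the barrier of such a swap? And how far does that number depend on the level we name beside it? We need a convention before any energy goes on the board: the level is B3LYP-D3(BJ)/def2-SVP in the gas phase and the energies are given in electronic energy, unless something else is named; a barrier is counted from the minimum at the reactant end of the path.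

For the height of the saddle point, the barrier in electronic energy above the minimum at the reactant end of the path in the gas phase, always with the saddle point and the minima on both sides as optimised at B3LYP-D3(BJ)/def2-SVP, comes to 63.6 kcal/mol at B3LYP-D3(BJ)/def2-SVP, 63.6 kcal/mol at M06-2X/def2-TZVP and 64.7 kcal/mol at ωB97M-V/def2-TZVP.

Now the reaction energies, level by level. At the geometry's own level the calculation finds a reaction energy of 25.7 kcal/mol in electronic energy between the minima at the two ends of the path at B3LYP-D3(BJ)/def2-SVP in the gas phase. The next single points yield a reaction energy of 22.9 kcal/mol in electronic energy between the minima at the two ends of the path at M06-2X/def2-TZVP//B3LYP-D3(BJ)/def2-SVP in the gas phase. Then we write down a reaction energy of 24.4 kcal/mol in electronic energy between the minima at the two ends of the path at ωB97M-V/def2-TZVP//B3LYP-D3(BJ)/def2-SVP in the gas phase.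

What remains are the shifts of the barrier against the level of the geometries, in the same order. In electronic energy in the gas phase, the change from B3LYP-D3(BJ)/def2-SVP to M06-2X/def2-TZVP//B3LYP-D3(BJ)/def2-SVP moves the barrier, counted from the minimum at the reactant end of the path, by 0.1 kcal/mol, which counts as about the same. In electronic energy in the gas phase, the change from B3LYP-D3(BJ)/def2-SVP to ωB97M-V/def2-TZVP//B3LYP-D3(BJ)/def2-SVP raises the barrier, counted from the minimum at the reactant end of the path, by 1.1 kcal/mol.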